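`C/[N+:8]([CH2-:6])=[CH:5]/c1ccccc1.[CH:9]#[CH:1]`

The ring in which the bonds change has five atoms, C5, N8 and C6 from one molecule and C9 and C1 from the other: `C/[N+:8]([CH2-:6])=[CH:5]/c1ccccc1.[CH:9]#[CH:1]>>C[N:8]1[CH2:6][CH:1]=[CH:9][C@H:5]1c1ccccc1`. The molecule that holds C5, N8 and C6 is neutral overall and carries two formal charges. N8 is positive and bears a methyl group. C6, bonded to N8 by a single bond as drawn, is a methylene end with two hydrogens and a formal negative charge. C5 is double-bonded to N8 and bears one hydrogen and a phenyl group, the one ring substituent on a carbon of this chain of three atoms. The other molecule is ethyne, in which C9 and C1 are joined by a triple bond and each carbon bears one hydrogen and no other group. In the reaction a new bond C5-C9 forms at one end of the chain and a new bond C6-C1 forms at the other, while C9-C1 drops to a double bond and C5-N8 drops to a single bond. The product holds a new ring of five atoms, in which N8 and C6 carry no formal charge and C5 has become a stereocentre.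

For this reaction's class there is a card (the numbers of one class's reactions, counted together), made from 33 reactions that we computed ourselves; as drawn, each is a 1,3-dipolar cycloaddition of an azomethine ylide to an alkyne; they all pair an azomethine ylide with ethyne or a disubstituted alkyne; for each the path counted is the one that takes the dipole in the form with the group on its substituted carbon end trans to its N-methyl group. Measured from the separated molecules, every barrier here is an electronic energy at ωB97M-V/def2-TZVP//B3LYP-D3(BJ)/def2-SVP in the gas phase. From -4.0 kcal/mol to 3.3 kcal/mol run the middle eight tenths of the card's barriers; the median of all is 1.2 kcal/mol; a minus sign means a saddle point that lies below the separated molecules. For a member left out, the estimate by the others' median lies 2.0 kcal/mol from its calculated barrier on the mean; it comes within two kcal/mol for 58% of the members. The card's estimate for this reaction, made without it, comes to 1.1 kcal/mol. This reaction's calculated barrier is 1.4 kcal/mol. Against the card's middle eight tenths this barrier lies inside the span. The estimate came out 0.3 kcal/mol too low, a miss smaller than the card's mean error of 2.0 kcal/mol. For the two forming bonds the card keeps two counts: one of the shorter and one of the longer in each reaction; at the saddle point, the shorter forming bond (C6-C1 here): between 2.28 Å and 2.46 Å in eight of ten of the card's reactions, 2.37 Å by the card's estimate, 2.41 Å in the calculation; the longer forming bond (C5-C9 here): between 2.49 Å and 2.73 Å in eight of ten of the card's reactions, 2.56 Å by the card's estimate, 2.49 Å in the calculation.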